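Start with what the drawing fixes, and ask what it leaves open. In `Fc1c(F)c(F)c([N:4]=[N+:3]=[N-:5])c(F)c1F` the pentafluorophenyl ring sits on N4, N3 carries the formal positive charge, and N5, with the formal negative charge, ends the chain. In `O=[N+]([O-])[CH:1]=[CH2:8]` the nitro group sits on C1, and C8 is a plain methylene end.

Which ends can meet? There are two ways to pair them. One is the substituted carbon at substituted nitrogen path, `Fc1c(F)c(F)c([N:4]=[N+:3]=[N-:5])c(F)c1F.O=[N+]([O-])[CH:1]=[CH2:8]>>O=[N+]([O-])[C@H:1]1[N:4](c2c(F)c(F)c(F)c(F)c2F)[N:3]=[N:5][CH2:8]1`. Here N4-C1 forms and N5-C8 forms, and the nitro-bearing C1 ends up bonded to the aryl-bearing N4. The rival is the substituted carbon at terminal nitrogen path, `Fc1c(F)c(F)c([N:4]=[N+:3]=[N-:5])c(F)c1F.O=[N+]([O-])[CH:1]=[CH2:8]>>O=[N+]([O-])[C@@H:1]1[N:5]=[N:3][N:4](c2c(F)c(F)c(F)c(F)c2F)[CH2:8]1`. There N4-C8 forms and N5-C1 forms, and the nitro-bearing C1 ends up bonded to N5. Both products are rings of five atoms. What barrier goes with either pairing is a question the drawing leaves open.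

The forecaster mistook N5 for the nucleophilic end of the azide and N4 for its electrophilic end, though in an azide the substituted nitrogen is the nucleophilic end and the terminal nitrogen the electrophilic one. It reasoned that the nitro group would make C8 the electrophilic end of the alkene. From its mistaken view of the azide, the forecaster judged that N5 to C8 and N4 to C1 would be the best match, and that the other pairing would be mismatched. The forecaster thought that the nitro group beside the aryl-bearing nitrogen would cost that match something. The forecaster expected that the substituted carbon at substituted nitrogen path would have the lower barrier.

What follows is electronic energy at ωB97M-V/def2-TZVP on geometries from B3LYP-D3(BJ)/def2-SVP in the gas phase, with each barrier counted from the separated molecules, wherever nothing else is named. As to the barriers themselves, the blind forecast that the substituted carbon at substituted nitrogen path would have the lower barrier does not hold: the barrier in electronic energy above the separated molecules at ωB97M-V/def2-TZVP//B3LYP-D3(BJ)/def2-SVP in the gas phase on the substituted carbon at substituted nitrogen path, 14.9 kcal/mol, and that on the substituted carbon at terminal nitrogen path, 14.9 kcal/mol, are about the same.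

How wide is the gap, then? The barrier in electronic energy above the separated molecules at ωB97M-V/def2-TZVP//B3LYP-D3(BJ)/def2-SVP in the gas phase of the substituted carbon at terminal nitrogen path and that of the substituted carbon at substituted nitrogen path lie 0.0 kcal/mol apart, which counts as about the same. Does either path stand apart? The substituted carbon at substituted nitrogen path and the substituted carbon at terminal nitrogen path lie too close to name a winner.

The barrier heights leave open what the two transition states look like. How far along are they, and how are the two new bonds shared out? Bond orders are Wiberg bond orders in the IAO basis and charges are IAO charges, at B3LYP-D3(BJ)/def2-SVP. On position along the path, the transition state is early in both paths. Across the reacting atoms, the two paths are about the same in the mean share of their change in bond order that the two forming bonds have made, the charge on N4 and the charge on N5, all at the transition state. Next comes the balance of the two forming bonds: the synchronicity at the transition state of the substituted carbon at terminal nitrogen path, 0.90, is larger than that at the transition state of the substituted carbon at substituted nitrogen path, 0.78.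

Charge can be asked of the two alkene carbons in each pairing. Where N4 meets C1, the calculation shows C1 with a charge of -0.08 e at the transition state of the substituted carbon at substituted nitrogen path and C8 with a charge of -0.26 e. Where N5 meets C1, the optimised structure has C1 with a charge of -0.13 e at the transition state of the substituted carbon at terminal nitrogen path and C8 with a charge of -0.22 e.

What of the two rings themselves, once closed? The reaction energy in electronic energy between the separate, relaxed molecules of the two sides at ωB97M-V/def2-TZVP//B3LYP-D3(BJ)/def2-SVP in the gas phase on the substituted carbon at substituted nitrogen path, -32.1 kcal/mol, is lower than that on the substituted carbon at terminal nitrogen path, -27.8 kcal/mol.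

One check remains, the two barriers at the level that supplied the geometries. The barrier in electronic energy above the separated molecules at B3LYP-D3(BJ)/def2-SVP in the gas phase on the substituted carbon at terminal nitrogen path, 9.9 kcal/mol, is higher than that on the substituted carbon at substituted nitrogen path, 8.5 kcal/mol.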